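The groups at the reacting atoms can be read off the reaction as drawn: `COC[C@H:3]([CH:8]=[CH2:4])[O:1][C:5]#[N:6]>>COC/[CH:3]=[CH:8]\[CH2:4][N:6]=[C:5]=[O:1]`. As drawn, from left to right, this step is a [3,3]-sigmatropic rearrangement of an allylic cyanate or thiocyanate to an isocyanate or isothiocyanate. The reactant, `[CH2:4]=[CH:8][C@@H:3](COC)[O:1][C:5]#[N:6]`, is a single open-chain molecule built around C3, a stereocentre with four different substituents: a hydrogen, a methoxymethyl group, the vinyl group made up of C8 and C4, and the oxygen O1. The methoxymethyl group is the only substituent that stands outside the reacting atoms; its methylene carbon is bonded to C3, and the methoxy oxygen is bonded to that methylene. C8 bears one hydrogen and C4, the open end of the vinyl group, bears two. O1 links C3 to the cyano carbon C5, and C5 is triply bonded to the terminal nitrogen N6. Neither C5 nor N6 carries a hydrogen.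

One bond forms and one breaks. N6-C4 forms, joining the nitrogen of the cyano group to the methylene end of the vinyl group, and O1-C3 breaks, parting the oxygen from the stereocentre. The other four changes are changes of bond order: C3-C8 rises to a double bond, C8-C4 drops to a single bond, C5-O1 rises to a double bond, and N6-C5 drops to a double bond. Neither drawn molecule contains a ring. At the saddle point the reacting atoms form a ring of six atoms. In the product, `COC/[CH:3]=[CH:8]\[CH2:4][N:6]=[C:5]=[O:1]`, C4 is a methylene bearing the isocyanate group through N6, while C3 now bears the methoxymethyl group and a hydrogen and is a stereocentre no longer. The new double bond is drawn with the methoxymethyl group and C4 cis.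

Geometries from B3LYP-D3(BJ)/def2-SVP; on them electronic energies in the gas phase, barriers from the reactant at its lowest located minimum. At M06-2X/def2-TZVP this step's barrier is 22.3 kcal/mol, at ωB97M-V/def2-TZVP 20.2 kcal/mol: a move by -2.1 kcal/mol. For that change the class's median is -2.2 kcal/mol over 165 steps computed alike; eight of ten lie between -2.8 kcal/mol and -1.1 kcal/mol; this step lies inside that span. For a next step of this class computed alike: add the class's median to the barrier at M06-2X/def2-TZVP and allow for 1.1 kcal/mol: in eight of ten or more of these steps the sum lay that near the barrier at ωB97M-V/def2-TZVP. For this step the sum is 20.1 kcal/mol and the barrier at ωB97M-V/def2-TZVP 20.2 kcal/mol: 0.1 kcal/mol apart, within the allowance; with nothing added the two barriers lie 2.1 kcal/mol apart; this step is itself among the 165 steps counted.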